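Start from the drawing, with what sits on the reacting atoms: `FC(F)(F)/[N:8]=[CH:9]/[C:7]1=[C:2]([CH3:5])CCCC1>>FC(F)(F)[NH:8]/[CH:9]=[C:7]1/CCCC[C:2]1=[CH2:5]`. As drawn, from left to right, this step is a [1,5] sigmatropic shift of hydrogen from a methyl group, cis to the imine carbon and facing the lone pair of nitrogen, to the nitrogen of a 1-azadiene, giving a dienamine. In the reactant, C2 and C7 are the two alkene carbons of a six-membered carbocycle, joined by the ring double bond, and the other four ring atoms are methylene carbons. C2 carries the methyl carbon C5, which holds H5. C7 carries the imine carbon C9, which bears one hydrogen and is double-bonded to N8. N8 bears the trifluoromethyl group and no hydrogen. H5-C5 breaks and H5-N8 forms, leaving N8 with the former H5, C9 and the trifluoromethyl group. C5-C2 rises to a double bond, giving a methylene end C5 on C2. C7-C9 rises to a double bond, exocyclic to the ring at C7. C2-C7 and C9-N8 each drop to a single bond. The geometries come from B3LYP-D3(BJ)/def2-SVP; the barriers, electronic energies in the gas phase, count from the reactant at its lowest located minimum. 26.8 kcal/mol at B3LYP-D3(BJ)/def2-SVP, 30.6 kcal/mol at ωB97M-V/def2-TZVP: this step's barrier moves by +3.8 kcal/mol between the two. The 193 steps of its class computed alike show +4.1 kcal/mol in the median for that change, eight of ten between +3.4 kcal/mol and +4.7 kcal/mol: this step lies inside that span. The class's median added to the barrier at B3LYP-D3(BJ)/def2-SVP estimates the barrier at ωB97M-V/def2-TZVP for a next step computed alike, 0.7 kcal/mol being the allowance: no fewer than eight of ten counted steps lay within the allowance. With no median added, this step's two barriers, 26.8 kcal/mol and 30.6 kcal/mol, are 3.8 kcal/mol apart; the sum with the median is 30.9 kcal/mol, 0.3 kcal/mol the distance left: within the allowance. The 193 steps counted include this step.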